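I read the drawing first: `s1c(/C=C/c2cc(NC(=O)[C@@H]3[CH:8]OC(C)(O3)C)ccc2)nc(C(C)C)c1.N#C[CH:9]=[CH2:3]>>C(=O)(Nc1cc(/C=C/c2scc(n2)C(C)C)ccc1)[C@H]1OC(C)(C)O[C@@H:8]1[CH2:3][CH:9]C#N`. The substrate has a five-membered ring with two oxygens. C8 belongs to that ring and bears the unpaired electron. It is bonded to one ring oxygen and to the ring carbon that carries the amide group. In the acrylonitrile, C9 carries the cyano group and C3 is the methylene end of the alkene. I count the changes. C8-C3 forms. C3-C9 becomes single, and the unpaired electron stands on C9 in the product. The step is an attack of a carbon radical on an alkene that bears an acceptor group.

What would the structures lead me to expect? The forecaster reasoned that the lone pair on the ring oxygen would make C8 a nucleophilic radical. It expected the cyano group to lower the acceptor orbital of the alkene, and it expected a good polar match. The transition state should be early, with a long forming bond. The forecaster pictured the two partners held in contact by dispersion and dipolar attraction. It reasoned that part of that binding would be lost at the transition state, and that this would raise the apparent barrier.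

Now I commit to the geometry. The computation gives a C8-C3 length of 2.31 Å in the transition state. The guess of 2.32 Å for C8-C3 came out 0.01 Å too long. For the new bond I note C8-C3 at 1.53 Å at the path's product end. For the alkene bond I line up three values: a C3-C9 distance of 1.33 Å at the path's start, a C3-C9 distance of 1.36 Å in the transition structure and a C3-C9 distance of 1.49 Å at the product end.

Next I need an energy. Counting starts at the partners' complex, with gas-phase electronic energy. A neural network potential named OrbMol v2 provided both geometries and energies. How high is the step? I get a barrier that comes to 5.4 kcal/mol. The blind guess of 7.5 kcal/mol for the barrier came out 2.1 kcal/mol too high. For the balance of the step I write down a -24.4 kcal/mol reaction energy between the minima at either end. The barrier is counted from a single conformer and arrangement of the partners, and a lower one may exist. The potential approximates ωB97M-V with def2-TZVPD.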